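`CC(C)(C)O[C:5]1=[CH:2][C@H:8](C)[N:4]=[N:3][CH2:9]1`

The drawn reaction places a tert-butoxy group on C5 and a methyl group on C8: `CC(C)(C)O[C:5]1=[CH:2][C@H:8](C)[N:4]=[N:3][CH2:9]1>>CC(C)(C)O[C:5](/[CH:2]=[CH:8]/C)=[CH2:9].[N:3]#[N:4]`. As drawn, from left to right, this step is a retro-Diels-Alder loss of dinitrogen from a 3,6-dihydropyridazine to a diene. The reactant, `C[C@H:8]1[CH:2]=[C:5](OC(C)(C)C)[CH2:9][N:3]=[N:4]1`, is a six-membered ring that runs C5, C2, C8, N4, N3, C9 and back to C5. Its carbon-carbon double bond is C2-C5, and its nitrogen-nitrogen double bond is N3-N4. C8 is a stereocentre with one hydrogen, and it stands between C2 and N4. C9 is a methylene carbon between N3 and C5, and C2 carries one hydrogen. Two bonds break, C8-N4 and C9-N3, and each of them joins a ring carbon to a ring nitrogen. N3-N4 rises to a triple bond in the departing dinitrogen, `N#N`. C2-C5 drops to a single bond. C8-C2 rises to a double bond, drawn trans, with the methyl group on C8 opposite C5. C5-C9 rises to a double bond, and C9 becomes the methylene end of the diene `[CH2:9]=[C:5](/[CH:2]=[CH:8]/C)OC(C)(C)C`. C8 is no stereocentre in this open chain. Barriers are told in electronic energy, at B3LYP-D3(BJ)/def2-SVP; a solvent model enters by single points alone, on the geometries optimised in the gas phase; a barrier is counted from the reactant at its lowest located minimum. For this step the calculation gives a barrier of 11.0 kcal/mol in a conductor-like polarizable continuum model of acetonitrile and of 11.7 kcal/mol in the SMD (solvation model based on density) continuum model of acetonitrile: the change of model shifts the barrier by +0.7 kcal/mol. In the class as counted, 345 steps, the median of the shifts is +0.7 kcal/mol, and +0.5 kcal/mol to +0.9 kcal/mol is the span of eight in ten; this step belongs to those counted and lies within that span. When a further step of the class is taken up, the barrier in the conductor-like model of acetonitrile plus 0.7 kcal/mol serves as the estimate of the one in the SMD model of acetonitrile; the margin that goes with the estimate is 0.2 kcal/mol (so far does the span reach from its median); that margin is on the change of model alone. For the step at hand, 11.0 kcal/mol plus 0.7 kcal/mol gives 11.7 kcal/mol, the very value computed in the SMD model of acetonitrile, to the tenth; with nothing added the gap would be 0.7 kcal/mol.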